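`C[N:7]1C[C:1](O)=[C:9](O)[C:3]1=[O:4]`

A: Begin with the ring in which the bonds change. It has four atoms: N7, C1, C9 and C3. In `C[N:7]1C[C:1](O)=[C:9](O)[C:3]1=[O:4]` N7 is bonded to the carbonyl carbon C3, C3 to C9, and C9 to C1 by the drawn double bond.

B: And what happens inside that ring?

A: N7-C3 breaks and N7-C1 forms. The nitrogen leaves the carbonyl carbon and closes a three-membered ring onto C1, through the methylene carbon that already links them. C9-C1 drops to a single bond, and C3-C9 rises to a double bond. The whole step is `C[N:7]1C[C:1](O)=[C:9](O)[C:3]1=[O:4]>>C[N:7]1C[C:1]1(O)[C:9](O)=[C:3]=[O:4]`.

B: What is the one change between the two reactions?

A: The group on C1. The hydroxy member carries a hydroxy group there, the methyl member `CC1=C(O)C(=O)N(C)C1` a methyl group. Everything else in the two drawings is identical.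

B: C1 is an atom that receives a new bond. What does the swap do to the height of the barrier? What does it do to the charge on C1 at the saddle point? Where does each step end?

A: A convention for the energies comes before any of them: barriers are counted from the minimum at the reactant end of the path; unless something else is named they are given in electronic energy, in the gas phase, at ωB97M-V/def2-TZVP//B3LYP-D3(BJ)/def2-SVP. With that in place, the calculation gives that from the methyl member to the hydroxy member the barrier in electronic energy above the minimum at the reactant end of the path at ωB97M-V/def2-TZVP//B3LYP-D3(BJ)/def2-SVP in the gas phase goes down by 13.0 kcal/mol, from 93.4 kcal/mol to 80.4 kcal/mol.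

B: Now the transition states. The group stands on C1. The bond to ask about at once is N7-C1, and then its partner N7-C3. How far has each come?

A: A word on the quantities: bond orders are Wiberg bond orders in the IAO basis and charges are IAO charges, at B3LYP-D3(BJ)/def2-SVP. On the two bonds the calculation gives that the two members are about the same in the share of its change in bond order that N7-C1 has made and the share of its change in bond order that N7-C3 has made, all at the transition state. As for the place of the saddle point on the path, the transition state is central in both members.

B: Then the charges, beginning with the carbon that bears the varied group.

A: By the calculation, the charge on C1 at the transition state of the hydroxy member, 0.31 e, is more positive than that at the transition state of the methyl member, 0.16 e.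

B: And the nitrogen that moves across?

A: There the charge on N7 at the transition state of the hydroxy member, -0.20 e, is more negative than that at the transition state of the methyl member, -0.16 e.

B: That leaves C3, the carbon it departs from.

A: For that atom the charge on C3 at the transition state of the hydroxy member, 0.36 e, is more positive than that at the transition state of the methyl member, 0.33 e.

B: Where do the two steps end?

A: The products are `CN1CC1(O)C(O)=C=O` and `CN1C[C@]1(C)C(O)=C=O`, and the calculation gives that the reaction energy in electronic energy between the minima at the two ends of the path at ωB97M-V/def2-TZVP//B3LYP-D3(BJ)/def2-SVP in the gas phase for the methyl member, 68.4 kcal/mol, is higher than that for the hydroxy member, 61.7 kcal/mol.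

B: Last, what are the barriers at the level of the geometries themselves?

A: The calculation gives a barrier for the hydroxy member of 81.5 kcal/mol in electronic energy above the minimum at the reactant end of the path at B3LYP-D3(BJ)/def2-SVP in the gas phase. For the other reaction it gives a barrier for the methyl member of 94.3 kcal/mol in electronic energy above the minimum at the reactant end of the path at B3LYP-D3(BJ)/def2-SVP in the gas phase.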